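`C[CH:8]([CH3:2])[S@@:9](C)=[N:3]C(=O)c1ccccc1`

Start with what you can read off the drawing. S9 carries a methyl group, a double bond to N3, and the isopropyl group through C8. N3 carries a benzoyl group. C8 holds a methyl group and a second methyl carbon, C2, and on C2 sits H2. Here is the reaction as drawn: `C[CH:8]([CH3:2])[S@@:9](C)=[N:3]C(=O)c1ccccc1>>C[CH:8]=[CH2:2].C[S:9][NH:3]C(=O)c1ccccc1`. As drawn, from left to right, this step is a syn elimination of a sulfilimine over five centres, the nitrogen taking the beta hydrogen, giving an alkene and a sulfenamide. Which bonds change? H2-C2 breaks, H2-N3 forms and C8-S9 breaks, while C2-C8 rises to a double bond and N3-S9 drops to a single bond.

What might you conclude from the structures alone? The forecaster reasoned that the benzoyl group would weaken N3 as a base only somewhat. It argued that N3 should still take H2 more easily than the oxygen of a sulfoxide would. The forecaster thought that the methyl group on C8 should ease the developing double bond to C2. The forecaster concluded that the barrier should sit below that of the sulfoxide case. The forecaster reasoned that the light H2 would move first, while the heavier C8-S9 would stretch more slowly. The forecaster expected a transition state at a central point of the path. It reasoned that the shared ring would couple the bond changes, so that the path should run as a single concerted stage.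

Now let us walk the path. Energies are given in electronic energy at B3LYP-D3(BJ)/def2-SVP in the gas phase and a barrier is counted from the minimum at the reactant end of the path, unless something else is named. The bond orders are of Wiberg's kind, in the IAO basis and the charges are IAO charges. Keep your eye on H2 and on C8-S9: once 2% of the stretch of the path in which the bonds change lies behind, the electronic energy at B3LYP-D3(BJ)/def2-SVP in the gas phase has come to 10.5 kcal/mol above the minimum at the reactant end of the path; H2-N3 measures 2.05 Å (bond order 0.05), H2-C2 measures 1.10 Å (0.90), C8-S9 measures 1.96 Å (0.80).

Where does the transition state lie? 61% of the stretch of the path in which the bonds change lies before the transition state. The blind forecast that the transition state would be central holds: at the transition state the three forming and breaking bonds stand, on average, at 48% of their change in bond order; under 40% counts as early and over 60% as late, so it is central; the per cent of the stretch measures something else, the place on the way.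

Do the two bonds at H2 move as a pair? Along the path H2-C2 and H2-N3 change together. The sequence comes next. The blind forecast that H2-C2 would change before C8-S9 along the path stays open: the calculation does not settle it.

How high is the saddle point? The calculation gives a barrier of 34.5 kcal/mol above the minimum at the reactant end of the path, in electronic energy at ωB97M-V/def2-TZVP//B3LYP-D3(BJ)/def2-SVP in the gas phase. The path itself carries a barrier of 24.3 kcal/mol above the minimum at the reactant end of the path, in electronic energy at B3LYP-D3(BJ)/def2-SVP in the gas phase. The blind forecast of 24.0 kcal/mol for the barrier in electronic energy above the minimum at the reactant end of the path at B3LYP-D3(BJ)/def2-SVP in the gas phase proved 0.3 kcal/mol too low, which counts as a hit.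

And the shape of the profile? The blind forecast that the path would run in one stage holds: the path runs in one stage.

Now read H2-N3 and C8-S9 again on the far side of the saddle point: once 97% of the stretch of the path in which the bonds change lies behind, the electronic energy at B3LYP-D3(BJ)/def2-SVP in the gas phase has come to 6.0 kcal/mol above the minimum at the reactant end of the path; H2-N3 measures 1.03 Å (bond order 0.84), H2-C2 measures 1.99 Å (0.05), C8-S9 measures 2.74 Å (0.08). At 97% of that stretch the path is not yet at its end: the energy there lies 12.4 kcal/mol above the minimum at the product end of the path. The whole step shows a reaction energy of -6.4 kcal/mol between the minima at the two ends of the path, in electronic energy at B3LYP-D3(BJ)/def2-SVP in the gas phase.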